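Two molecules stand at the start of both paths: `Clc1ccc([CH:1]=[N+:6]=[N-:2])cc1` and `FC(F)C[C:4]#[CH:7]`. What can be read off them? In the chlorinated molecule, C1 is bonded to N6 and N6 to N2, a chain of three atoms; C1 also carries a hydrogen and a chlorinated benzene ring. In the fluorinated molecule, C4 and C7 share the triple bond; C4 carries a two-carbon chain with two fluorines at its end, and C7 carries a hydrogen. Closing a ring means bonding C1 and N2 to those two carbons, and two pairings exist.

The path called substituted carbon at nitrogen is drawn `Clc1ccc([CH:1]=[N+:6]=[N-:2])cc1.FC(F)C[C:4]#[CH:7]>>FC(F)C[C:4]1=[CH:7][C@H:1](c2ccc(Cl)cc2)[N:6]=[N:2]1`: C1-C7 forms and N2-C4 forms, leaving C4 on nitrogen and giving `FC(F)CC1=C[C@H](c2ccc(Cl)cc2)N=N1`. The path called substituted carbon at carbon is drawn `Clc1ccc([CH:1]=[N+:6]=[N-:2])cc1.FC(F)C[C:4]#[CH:7]>>FC(F)C[C:4]1=[CH:7][N:2]=[N:6][C@@H:1]1c1ccc(Cl)cc1`: C1-C4 forms and N2-C7 forms, leaving C4 on C1 and giving `FC(F)C[C:4]1=[CH:7][N:2]=[N:6][C@@H:1]1c1ccc(Cl)cc1`. Each product is a ring of five atoms, and in each C1-N6 drops to a single bond and C4-C7 to a double bond. The atoms are the same on both sides of the fork; only the pairing differs.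

What has to be known, then? How high is each barrier? Can the calculation tell the two paths apart? And do the pairings differ in how evenly the new bonds have grown, or in the charges on the reacting atoms?

Those questions need their terms defined: by bond order is meant the Wiberg bond order in the IAO basis, by charge the IAO charge, at B3LYP-D3(BJ)/def2-SVP. In either path the reacting atoms form a ring of five atoms at the transition state. Where on the way to the product does that structure stand? In the calculation, the transition state is early in both paths.

Now the heights, and for them the conventions: the level is ωB97M-V/def2-TZVP//B3LYP-D3(BJ)/def2-SVP in the gas phase, the energies are given in electronic energy and a barrier is counted from the separated molecules, unless something else is named. How high is each path's barrier? The barrier in electronic energy above the separated molecules at ωB97M-V/def2-TZVP//B3LYP-D3(BJ)/def2-SVP in the gas phase on the substituted carbon at carbon path, 15.1 kcal/mol, and that on the substituted carbon at nitrogen path, 15.7 kcal/mol, are about the same. What is the gap between those two figures worth? The barrier in electronic energy above the separated molecules at ωB97M-V/def2-TZVP//B3LYP-D3(BJ)/def2-SVP in the gas phase of the substituted carbon at nitrogen path and that of the substituted carbon at carbon path lie 0.6 kcal/mol apart, which counts as about the same. Can a verdict be drawn from it? The substituted carbon at carbon path and the substituted carbon at nitrogen path lie too close to name a winner.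

The next thing to know is what differs between the two transition states. Part of the answer is shared: the two paths are about the same in the mean share of their change in bond order that the two forming bonds have made and the charge on C1, all at the transition state. The balance between the forming bonds of each path remains to be examined. On the substituted carbon at carbon path, the pair to compare is C1-C4 and N2-C7. How do they stand? At the transition state of the substituted carbon at carbon path, C1-C4 and N2-C7 are about equally far along. And how do the two paths compare in evenness? The synchronicity at the transition state of the substituted carbon at nitrogen path, 0.86, is smaller than that at the transition state of the substituted carbon at carbon path, 0.95.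

Then the charges. N2 takes a new bond in both paths, to C4 on one and to C7 on the other. What charge does it hold at the saddle point? The charge on N2 at the transition state of the substituted carbon at nitrogen path, -0.12 e, is more negative than that at the transition state of the substituted carbon at carbon path, -0.08 e. And the two carbons of the triple bond? The calculation places C4 with a charge of -0.06 e at the transition state of the substituted carbon at nitrogen path beside C7 with a charge of -0.23 e. It likewise places C4 with a charge of -0.07 e at the transition state of the substituted carbon at carbon path beside C7 with a charge of -0.23 e.

The two rings at the far end of the paths still have to be weighed. What reaction energy belongs to each? The reaction energy in electronic energy between the separate, relaxed molecules of the two sides at ωB97M-V/def2-TZVP//B3LYP-D3(BJ)/def2-SVP in the gas phase on the substituted carbon at carbon path, -53.9 kcal/mol, and that on the substituted carbon at nitrogen path, -54.4 kcal/mol, are about the same.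

One question remains. The optimised geometries carry energies of their own, and what barriers do those give? The barrier in electronic energy above the separated molecules at B3LYP-D3(BJ)/def2-SVP in the gas phase on the substituted carbon at nitrogen path, 11.8 kcal/mol, is higher than that on the substituted carbon at carbon path, 10.0 kcal/mol.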